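How high is the climb when this bicyclic compound sheds ethylene, and what does the molecule look like at the top?

Good question, and the patient way in is to begin with what the forecaster could see, and what not. It saw the structures, the bonds that change, the level and the medium. It saw no number from the calculation. Let us look at the same drawing. Here is the step: `C[C:1]1=[C:11](C#N)[C@H:10]2[CH2:2][CH2:4][C@@H:9]1[C:3](C#N)=[CH:7]2>>C[c:1]1[cH:9][c:3](C#N)[cH:7][cH:10][c:11]1C#N.[CH2:4]=[CH2:2]`.

The step drawn here, read from left to right, is a retro-Diels-Alder loss of an alkene from a bicyclooctadiene to an arene.

Read the reactant atom by atom. C10 and C9 are the two bridgeheads, and three bridges of two carbons each join them. One bridge is C11 and C1, double-bonded, with a cyano group on C11 and a methyl group on C1. The second is C7 and C3, also double-bonded, with the other cyano group on C3. The third is C2 and C4, two methylene carbons joined by a single bond. Two bonds break, C10-C2 and C9-C4, and C2 and C4 leave as ethylene, so C4-C2 rises to a double bond. What stays behind is the arene, with its methyl group and both cyano groups on the ring.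

From these structures alone, what would somebody guess? The forecaster reasoned that one cyano group would stabilise the radical-like allylic fragment growing on each bridgehead. It reasoned that the methyl group would add a little donation on the C9 side. The forecaster concluded that the two bonds would stretch nearly in step. It expected C9-C4 to be slightly longer at the transition state, on the mistaken premise that C9 would have to share the developing electron density with a cyano-bearing neighbour and a methyl-bearing neighbour; radical character at C9 would spread to the far ends of its allylic units, C7 and C11, not to those middle carbons. The forecaster thought that the cyano groups should lower the barrier somewhat. It judged that the stretching would be enough to place the transition state in the central range of the path.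

Now to the optimised structures. The calculation begins the path with a C10-C2 distance of 1.57 Å at the reactant end of the path and a C9-C4 distance of 1.57 Å. At the saddle point, the optimised structure has a C10-C2 distance of 2.13 Å at the transition state. The forecast of 2.22 Å for C10-C2 turned out 0.09 Å too long, which counts as a hit. For the other bridge bond, the computed structure has a C9-C4 distance of 2.12 Å. The forecast of 2.27 Å for C9-C4 turned out 0.15 Å too long, which counts as a hit.

Next, what are the electrons doing at that point? Charges are IAO charges and bond orders are Wiberg bond orders in the IAO basis, at B3LYP-D3(BJ)/def2-SVP. The two breaking bonds carry a bond order of 0.45 for C10-C2 at the transition state and a bond order of 0.46 for C9-C4. Between the departing carbons there is a bond order of 1.44 for C4-C2. At C10 the ring bonds carry a bond order of 1.24 for C10-C7 and a bond order of 1.16 for C10-C11. At C9 they carry a bond order of 1.17 for C3-C9 and a bond order of 1.20 for C9-C1. The remaining two ring bonds carry a bond order of 1.54 for C7-C3 and a bond order of 1.52 for C1-C11.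

How far along does that put the saddle point? C10-C2 stands at 53% of its change in bond order, and C9-C4 stands at 52% of its change in bond order. The blind forecast that the transition state would be central holds: the saddle point is central. Along the path C10-C2 and C9-C4 change together, and along the path the bonds change in one stage. The saddle point carries a synchronicity of 0.99 at the transition state.

That leaves the height you asked about. Unless the sentence names something else, read every energy as electronic energy at ωB97M-V/def2-TZVP on geometries from B3LYP-D3(BJ)/def2-SVP in the gas phase and every barrier as measured from the reactant at its lowest located minimum. For the two ends of the step, the calculation has a 7.8 kcal/mol reaction energy at ωB97M-V/def2-TZVP//B3LYP-D3(BJ)/def2-SVP in the gas phase, in electronic energy, between the separate, relaxed molecules of the two sides. On the medium, going from the gas phase to the SMD (solvation model based on density) continuum model of acetonitrile at B3LYP-D3(BJ)/def2-SVP, in electronic energy, moves the barrier, counted from the reactant at its lowest located minimum, by 0.6 kcal/mol: the two values count as about the same. Across the methods, on the geometries optimised at B3LYP-D3(BJ)/def2-SVP, the saddle point's and those of the minima on both sides, the barrier in electronic energy above the reactant at its lowest located minimum in the gas phase comes to 31.7 kcal/mol at B3LYP-D3(BJ)/def2-SVP, 32.8 kcal/mol at B3LYP/6-31G(d), 31.4 kcal/mol at B3LYP-D3(BJ)/6-31G(d), 35.8 kcal/mol at PBE0-D3(BJ)/def2-TZVP and 37.7 kcal/mol at ωB97M-V/def2-TZVP. The blind forecast of 34.0 kcal/mol for the barrier in electronic energy above the reactant at its lowest located minimum at ωB97M-V/def2-TZVP//B3LYP-D3(BJ)/def2-SVP in the gas phase turned out 3.7 kcal/mol too low.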